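`[CH2:8]=[S+:5][O-:9].C/[CH:1]=[CH:6]\C=O`

A formyl group sits on C6 and a methyl group on C1, the two alkene carbons, while C8 of the other partner carries two hydrogens: `[CH2:8]=[S+:5][O-:9].C/[CH:1]=[CH:6]\C=O>>C[C@H:1]1[O:9][S:5][CH2:8][C@H:6]1C=O`

The step drawn here, read from left to right, is a 1,3-dipolar cycloaddition of a sulfine (a thiocarbonyl oxide) to an alkene.

What are the two molecules on the left? The sulfine `[CH2:8]=[S+:5][O-:9]` is a chain of C8, S5 and O9, with a double bond C8-S5, a formal positive charge on S5 and a formal negative charge on O9. The alkene `C/[CH:1]=[CH:6]\C=O` is a four-carbon aldehyde with its double bond C6-C1, drawn cis.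

What stands on the right? The product `C[C@H:1]1[O:9][S:5][CH2:8][C@H:6]1C=O` is one uncharged ring of five atoms, in which oxygen and sulfur are neighbours. C1 and C6 each keep one hydrogen and are drawn as stereocentres.

Which bonds change? C8-C6 and O9-C1 are the two new bonds. None of the drawn links breaks: C8-S5 drops to a single bond, and C6-C1 drops to a single bond.

Both levels are run on one set of geometries, from B3LYP-D3(BJ)/def2-SVP; electronic energies in the gas phase are used throughout; by reaction energy is meant the difference between the separate, relaxed molecules of the two sides.

This step's reaction energy is -35.7 kcal/mol at B3LYP/def2-SVP and -42.5 kcal/mol at B3LYP-D3(BJ)/def2-SVP: a shift of -6.8 kcal/mol.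

Among the 512 steps counted for this class, the shift has a median of -9.6 kcal/mol, eight of ten from -11.6 kcal/mol to -7.4 kcal/mol; this step is among those counted and lies over that span.

On a further step of the class, the reaction energy at B3LYP-D3(BJ)/def2-SVP is estimated as the one at B3LYP/def2-SVP less 9.6 kcal/mol, give or take 2.2 kcal/mol, that span's farthest reach from its median; the margin is on the shift between the two levels alone, not on how accurate either level is.

This step by the rule: -35.7 kcal/mol less 9.6 kcal/mol comes to -45.3 kcal/mol; at B3LYP-D3(BJ)/def2-SVP the calculation gives -42.5 kcal/mol; 2.8 kcal/mol apart, outside the margin. A basis as small as def2-SVP describes oxidised sulfur poorly. With the geometries unchanged, a better level, ωB97M-V/def2-TZVP, gives this step a reaction energy of -35.2 kcal/mol.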